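What does this sulfur ring turn into, and which bonds change between its atoms on the way to the products?

Start from the drawing, `COc1cccc([C@@H:1]2[CH:7]=[CH:9][CH2:3][S@:4](=O)[O:6]2)c1>>COc1cccc(/[CH:1]=[CH:7]\[CH:9]=[CH2:3])c1.O=[S:4]=[O:6]`: C1 carries one hydrogen and a benzene ring with a methoxy group in the meta position, and its ring neighbours are O6 and C7; C3 is a methylene group with C9 and S4 as its ring neighbours, and S4 carries one further oxygen, doubly bonded, outside the ring.

The step drawn here, read from left to right, is a retro-hetero-Diels-Alder loss of sulfur dioxide from a sultine to a diene.

The molecule on the left is a six-membered ring of C1, C7, C9, C3, S4 and O6, with a double bond between C7 and C9 and with stereocentres at C1 and S4. On the right stand two molecules. One is the open-chain diene, a chain of four carbons running C1, C7, C9, C3, with the methoxyphenyl ring at C1 and a methylene end at C3. Its double bond at C1 is drawn cis, with the methoxyphenyl ring and C9 on the same side. The other molecule is sulfur dioxide, in which S4 holds O6 and the second oxygen, each by a double bond. Neither C1 nor S4 is a stereocentre on the right. Two ring bonds are gone on the product side: C3-S4 breaks, and C1-O6 breaks. No bond joins two atoms that were unbonded on the left. C7-C1 rises to a double bond, and C3-C9 rises to a double bond. C9-C7 drops to a single bond. O6-S4 rises to a double bond.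

The geometries come from B3LYP-D3(BJ)/def2-SVP and stay the same at both levels; reaction energies are differences between the separate, relaxed molecules of the two sides; all energies are electronic energies in the gas phase.

This step's reaction energy reads 8.6 kcal/mol at M06-2X/def2-TZVP and 7.3 kcal/mol at ωB97M-V/def2-TZVP; the shift is -1.3 kcal/mol.

Within the class, over 326 counted steps, the shift has its median at -2.0 kcal/mol; -2.5 kcal/mol to -1.1 kcal/mol holds eight of ten; among those counted, this step lies inside that span.

For a further step in this class, take 2.0 kcal/mol off the value at M06-2X/def2-TZVP, and the result estimates its reaction energy at ωB97M-V/def2-TZVP; the margin is 0.9 kcal/mol, that span's farthest reach from its median; that margin is on the change of level alone.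

On this step: 8.6 kcal/mol less 2.0 kcal/mol gives 6.6 kcal/mol; the value computed at ωB97M-V/def2-TZVP is 7.3 kcal/mol; 0.7 kcal/mol apart, inside the margin.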